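How high is the barrier of this step, and what do we mean by "the barrier" when one saddle point carries several numbers?

Let us go slowly and start with the drawing: `C[C:4](=[CH2:9])[C:2](F)=[CH2:5].Clc1cccc(C[CH:7]=[O:8])c1>>C[C:4]1=[C:2](F)[CH2:5][C@@H:7](Cc2cccc(Cl)c2)[O:8][CH2:9]1`. In the first molecule, C2 carries the fluorine and C4 carries the methyl group, while C5 and C9 are methylene ends. In the second molecule, C7 is the aldehyde carbon, with O8 as its oxygen. A methylene on C7 leads to a chlorinated benzene ring. C5-C7 and C9-O8 form, and these two new bonds close a ring of six atoms. C2-C4 rises to a double bond. C5-C2, C4-C9 and C7-O8 each drop to a single bond.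

As drawn, from left to right, this step is a hetero-Diels-Alder reaction of a diene with a heterodienophile.

The forecaster judged the unactivated aldehyde to be a poor two-atom partner. It reasoned that the methylene would insulate the aryl ring from the carbonyl. The forecaster reasoned that the methyl group on C4 would help the diene. It thought the fluorine on C2 would raise the barrier. The forecaster expected the height of the barrier to be set by the weak carbonyl partner. The forecaster reasoned that the reaction would trade two pi bonds for two sigma bonds. It expected the step to release energy, with a smaller gain than in an all-carbon cycloaddition, since the strong carbon-oxygen double bond would be given up.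

Before any number, we have to fix what is being counted. Here, unless something else is named, an energy here is an electronic energy at ωB97M-V/def2-TZVP on geometries from B3LYP-D3(BJ)/def2-SVP in the gas phase and a barrier is counted from the separated molecules. On that convention, the calculation finds a 23.7 kcal/mol barrier at ωB97M-V/def2-TZVP//B3LYP-D3(BJ)/def2-SVP in the gas phase, in electronic energy, above the separated molecules. The blind forecast of 27.0 kcal/mol for the barrier in electronic energy above the separated molecules at ωB97M-V/def2-TZVP//B3LYP-D3(BJ)/def2-SVP in the gas phase came out 3.3 kcal/mol too high.

Now keep the saddle point and change the kind of energy. Zero-point energy is the vibrational energy that a molecule keeps even at absolute zero. With that term included, the step has a 25.4 kcal/mol barrier at ωB97M-V/def2-TZVP//B3LYP-D3(BJ)/def2-SVP in the gas phase, in electronic energy with zero-point energy, above the separated molecules. The next rung of the ladder is enthalpy, with a 24.6 kcal/mol barrier at ωB97M-V/def2-TZVP//B3LYP-D3(BJ)/def2-SVP in the gas phase, in enthalpy, above the separated molecules. Then comes free energy, with a 39.2 kcal/mol barrier at ωB97M-V/def2-TZVP//B3LYP-D3(BJ)/def2-SVP in the gas phase, in free energy (harmonic, 1 atm), above the separated molecules. A different treatment of the low modes brings a 39.8 kcal/mol barrier at ωB97M-V/def2-TZVP//B3LYP-D3(BJ)/def2-SVP in the gas phase, in free energy (low modes after Grimme, 1 atm), above the separated molecules. The standard state is the last thing on the ladder to change. The harmonic treatment then has a 37.3 kcal/mol barrier at ωB97M-V/def2-TZVP//B3LYP-D3(BJ)/def2-SVP in the gas phase, in free energy (harmonic, 1 M), above the separated molecules. The treatment of the low modes then has a 37.9 kcal/mol barrier at ωB97M-V/def2-TZVP//B3LYP-D3(BJ)/def2-SVP in the gas phase, in free energy (low modes after Grimme, 1 M), above the separated molecules.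

Next, hold the geometries still and change the method. With the saddle point and the minima on both sides kept as optimised at B3LYP-D3(BJ)/def2-SVP, the barrier in electronic energy above the separated molecules in the gas phase comes to 17.0 kcal/mol at B3LYP-D3(BJ)/def2-SVP, 21.8 kcal/mol at B3LYP-D3(BJ)/def2-TZVP, 24.6 kcal/mol at M06-2X/def2-TZVP, 24.5 kcal/mol at ωB97X-D/def2-TZVP and 23.7 kcal/mol at ωB97M-V/def2-TZVP. Each of these can also be set against the level that produced the geometries. Start with a change of basis set alone. With B3LYP-D3(BJ)/def2-SVP as the reference, B3LYP-D3(BJ)/def2-TZVP//B3LYP-D3(BJ)/def2-SVP gives a barrier, counted from the separated molecules, that is 4.8 kcal/mol higher, in electronic energy in the gas phase. A different functional comes next. With B3LYP-D3(BJ)/def2-SVP as the reference, M06-2X/def2-TZVP//B3LYP-D3(BJ)/def2-SVP gives a barrier, counted from the separated molecules, that is 7.6 kcal/mol higher, in electronic energy in the gas phase. One further functional closes the comparison. With B3LYP-D3(BJ)/def2-SVP as the reference, ωB97X-D/def2-TZVP//B3LYP-D3(BJ)/def2-SVP gives a barrier, counted from the separated molecules, that is 7.5 kcal/mol higher, in electronic energy in the gas phase.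

Last, where does the step lead? The path ends with a reaction energy of -25.4 kcal/mol at ωB97M-V/def2-TZVP//B3LYP-D3(BJ)/def2-SVP in the gas phase, in electronic energy, between the minima at the two ends of the path. The same two ends also have a reaction energy of -23.0 kcal/mol at B3LYP-D3(BJ)/def2-SVP in the gas phase, in electronic energy, between the minima at the two ends of the path. The separated species show a reaction energy of -29.1 kcal/mol at ωB97M-V/def2-TZVP//B3LYP-D3(BJ)/def2-SVP in the gas phase, in electronic energy, between the separate, relaxed molecules of the two sides. The blind forecast of -18.0 kcal/mol for the reaction energy in electronic energy between the separate, relaxed molecules of the two sides at ωB97M-V/def2-TZVP//B3LYP-D3(BJ)/def2-SVP in the gas phase came out 11.1 kcal/mol too high. The path computed for this step runs through the exo saddle point.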